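`c1ccc([C:5]2=[CH:8][C:6](=[O:10])[C:3](=[O:1])[O:4]2)c(C2OCCO2)c1>>c1ccc([C:5]([CH:8]=[C:6]=[O:10])=[O:4])c(C2OCCO2)c1.[C-:3]#[O+:1]`

`Clc1ccc(-c2ccccc2[C:5]2=[CH:8][C:6](=[O:10])[C:3](=[O:1])[O:4]2)cc1>>Clc1ccc(-c2ccccc2[C:5]([CH:8]=[C:6]=[O:10])=[O:4])cc1.[C-:3]#[O+:1]`

Read from left to right, both reactions drawn here are of one class: each is a loss of carbon monoxide from a furan-2,3-dione to an alpha-oxoketene.

What stays the same in both reactions is the reacting core: a five-membered ring of C5, C8, C6, C3 and O4, with O4 as its one ring oxygen, a ring double bond between C5 and C8, and two adjacent carbonyl carbons, C6 bearing O10 and C3 bearing O1. C5 carries a benzene ring. In the 1,3-dioxolan-2-yl member and the 4-chlorophenyl member alike, two bonds break, O4-C3 and C3-C6, and no bond forms between separate atoms. C3 departs with O1 as carbon monoxide, and the ring opens into a chain. In that chain O4-C5 rises to a double bond, C8-C5 drops to a single bond, and C6-C8 rises to a double bond; in the departing carbon monoxide C3-O1 rises to a triple bond. The other product is the alpha-oxoketene: C5 is a ketone carbon bearing O4 and the benzene ring, joined through C8 to the ketene unit of C6 and O10. The one group that is changed stands further off, on the benzene ring, at the carbon ortho to the one that carries C5; two ring carbons lie between this group and C5. In the 1,3-dioxolan-2-yl member it is a saturated five-membered ring with two oxygens, attached through the carbon between them. In the 4-chlorophenyl member it is a second benzene ring, attached directly and bearing chlorine para to that link.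

Two barriers that lie 1.0 kcal/mol or less apart count as too close to call; the numbers compared are electronic energies in the gas phase; the zero of both barriers is the reactant at its lowest located minimum; one set of geometries, from B3LYP-D3(BJ)/def2-SVP, serves both levels. For the 1,3-dioxolan-2-yl member the barrier at M06-2X/def2-TZVP is 30.6 kcal/mol, for the 4-chlorophenyl member it is 29.0 kcal/mol; the gap is 1.6 kcal/mol, and the lower barrier is the 4-chlorophenyl member's. At ωB97M-V/def2-TZVP the calculation gives 29.1 kcal/mol for the 1,3-dioxolan-2-yl member and 27.8 kcal/mol for the 4-chlorophenyl member; the gap is 1.3 kcal/mol, and the lower barrier is the 4-chlorophenyl member's. The 1,3-dioxolan-2-yl member's barrier moves by -1.5 kcal/mol from M06-2X/def2-TZVP to ωB97M-V/def2-TZVP, the 4-chlorophenyl member's by -1.2 kcal/mol; taken as the 4-chlorophenyl member's barrier less the 1,3-dioxolan-2-yl member's, the gap is -1.6 kcal/mol at M06-2X/def2-TZVP and -1.3 kcal/mol at ωB97M-V/def2-TZVP, a move of 0.3 kcal/mol. Taking the counted pairs of the class together, 345 pairs of 238 reactions, by size, the median move is 1.2 kcal/mol for a barrier and 0.2 kcal/mol for a gap, and eight gaps of ten move by 0.6 kcal/mol or less; of the 196 pairs whose gap is called at M06-2X/def2-TZVP, the order at ωB97M-V/def2-TZVP is the same in 186, the reverse in none and too close to call in 10; the count takes in this pair too. With a further pair of the class in view, what the gap is at M06-2X/def2-TZVP serves as the estimate at ωB97M-V/def2-TZVP, and eight of ten stay within 0.6 kcal/mol of that; a barrier by itself moves by 1.2 kcal/mol in the median, at least twice as far as a gap (0.2 kcal/mol); these numbers leave aside how near either level comes to the truth. The gap of this pair moves by 0.3 kcal/mol, which lies within the 0.6 kcal/mol that covers eight cases of ten; the pair's order holds: the 4-chlorophenyl member has the lower barrier at M06-2X/def2-TZVP and at ωB97M-V/def2-TZVP.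

How often such an estimate holds was counted on some computed cases of the class; for further cases it may hold less often.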